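Start at the reactant end of the path, with the two partners as drawn, and take your time over the structures. On one side you have the pyridine `CCOc1cccc[n:7]1`, a six-membered ring with an ethoxy group on it. Its ring nitrogen is N7, and the ethoxy group stands on the ring carbon next to N7. On the other side you have the dioxirane `[CH2:2]1[O:1][O:5]1`, a three-membered ring. Its ring atoms are C2, O1 and O5: O1 is bonded to both C2 and O5, and C2 carries two hydrogens. The step as drawn is `CCOc1cccc[n:7]1.[CH2:2]1[O:1][O:5]1>>CCOc1cccc[n+:7]1[O-:1].[CH2:2]=[O:5]`. As drawn, from left to right, this step is an oxidation of a pyridine at nitrogen to its N-oxide by a dioxirane.

Now read the two sides against each other, atom by atom. On the right, O1 is bonded to N7, while C2 and O5 stay bonded to each other and make up `[CH2:2]=[O:5]`. That gives you a list of bonds to watch. N7-O1 forms. O1-O5 breaks and O1-C2 breaks, so O1 leaves the three-membered ring and ends up on the nitrogen.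

You need two conventions for what comes. For the energies, unless the sentence names something else, read every energy as electronic energy at B3LYP-D3(BJ)/def2-SVP in the gas phase and every barrier as measured from the complex of the two partners. For the bonds, the bond orders are of Wiberg's kind, in the IAO basis and the charges are IAO charges. Add O5-C2 to your list: it rises to a double bond.

Put your eye on N7 and O1, then on the two bonds that O1 has in its ring. Once 23% of the stretch of the path in which the bonds change lies behind, the electronic energy at B3LYP-D3(BJ)/def2-SVP in the gas phase has come to 15.0 kcal/mol above the complex of the two partners; N7-O1 measures 1.95 Å (bond order 0.31), O1-O5 measures 1.79 Å (0.63), O1-C2 measures 1.40 Å (0.92).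

Where does the transition state lie? The transition state comes at 35% of the stretch of the path in which the bonds change. How high is that saddle point? It stands at a barrier of 16.7 kcal/mol above the complex of the two partners, in electronic energy at B3LYP-D3(BJ)/def2-SVP in the gas phase. Beside that number goes a barrier of 27.5 kcal/mol above the complex of the two partners, in electronic energy at ωB97M-V/def2-TZVP//B3LYP-D3(BJ)/def2-SVP in the gas phase.

How far have the bonds come at that point? Judged by how far the bond changes have come at the transition state, 36% on average (under 40% early, over 60% late), the transition state is early; the per cent of the stretch says where it lies on the way, which is another measure. Which has come further there, N7-O1 or O1-C2? N7-O1 is further along than O1-C2 at the transition state. And O1-O5 against O1-C2? O1-O5 is further along than O1-C2 at the transition state.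

Do the bonds change together or one after the other? Along the path O1-O5 changes before O1-C2. Along the path the bonds change in one stage.

Now go on along the path and look at N7-O1, O1-O5 and O1-C2 once again. Once 99% of the stretch of the path in which the bonds change lies behind, the electronic energy at B3LYP-D3(BJ)/def2-SVP in the gas phase has come to 22.6 kcal/mol below the complex of the two partners; N7-O1 measures 1.29 Å (bond order 1.19), O1-O5 measures 2.71 Å (0.04), O1-C2 measures 2.22 Å (0.12). At 99% of that stretch the path is not yet at its end: the energy there lies 5.5 kcal/mol above the minimum at the product end of the path. For the step as drawn, the calculation gives a reaction energy that comes to -28.1 kcal/mol between the minima at the two ends of the path, in electronic energy at B3LYP-D3(BJ)/def2-SVP in the gas phase. B3LYP-D3(BJ)/def2-SVP puts this step's reaction energy too low: on the same geometries ωB97M-V/def2-TZVP gives -20.7 kcal/mol.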